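`O=[c:3]1[o:7][c:1](-c2cccc(-c3ccccc3F)c2)[n:4][s:6]1`

Which bonds change between which atoms when the ring compound below comes apart, and what does each reacting atom bear at the end? Read off the structures as drawn, the five-membered ring runs through C3, O7, C1, N4 and S6, C1 carries an aryl group and C3 carries a carbonyl oxygen outside the ring: `O=[c:3]1[o:7][c:1](-c2cccc(-c3ccccc3F)c2)[n:4][s:6]1>>O=[C:3]=[O:7].Fc1ccccc1-c1cccc([C:1]#[N+:4][S-:6])c1`.

The step drawn here, read from left to right, is a loss of carbon dioxide from a 1,3,4-oxathiazol-2-one to a nitrile sulfide.

The aryl group on C1 is a benzene ring joined to C1 through one of its carbons. At the meta position of that benzene ring stands a second benzene ring, and this second ring has a fluorine on the carbon next to the link between the two rings. The labelled atoms all lie in the five-membered ring and its carbonyl group. C1 has three neighbours: O7, N4 and the aryl carbon. C3 also has three: O7, S6 and the carbonyl oxygen. O7 bridges C1 and C3, N4 stands between C1 and S6, and S6 stands between N4 and C3. Neither N4 nor S6 carries a substituent, and the five-membered ring carries no hydrogen atom.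

Two bonds break, C1-O7 and S6-C3. Both are ring bonds and they share no atom. Their loss divides the ring into two fragments: C3 with its two oxygen atoms, and the chain of C1, N4 and S6 with the aryl group. No bond forms between atoms that were apart in the reactant. The other changes are changes of order: C3-O7 rises to a double bond, and C1-N4 is drawn as a triple bond in the product.

What is new is this: C3 now bears two doubly bonded oxygen atoms in carbon dioxide. In the open chain, C1 bears the aryl group and the triple bond, N4 carries a formal positive charge, and S6 stands at the end of the chain with a formal negative charge.

In this class one molecule passes through the saddle point; level, geometries and harmonic frequencies: B3LYP-D3(BJ)/def2-SVP; an ideal gas, 298.15 K, 1 atm; barriers count from the reactant at its lowest located minimum.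

From electronic to Gibbs free energy a barrier adds three changes: zero-point energy, thermal enthalpy, and entropy times minus the temperature.

A correction of -3.2 kcal/mol leads from 33.6 kcal/mol in electronic energy to 30.4 kcal/mol in free energy.

The entropy term alone comes to -1.7 kcal/mol: a single molecule keeps its translation and nearly all its rotation on the way to the saddle point.

Four in five of 197 counted reactions of the class show a correction from -4.0 kcal/mol to -2.9 kcal/mol, median -3.4 kcal/mol; here it lies inside that range.

Among these reactions a correction of -3.4 kcal/mol brought the electronic barrier to the one in free energy, within a margin of 0.6 kcal/mol, in at least four cases in five.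

33.6 kcal/mol less 3.4 kcal/mol leaves 30.2 kcal/mol; computed: 30.4 kcal/mol; the gap, 0.2 kcal/mol, lies inside the margin. On the same geometries the more reliable ωB97M-V/def2-TZVP gives this step an electronic barrier of 41.1 kcal/mol.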